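The reaction as drawn is `CO[C:9]1=[CH:1][C:5](=O)[C@H:7]1c1ccoc1>>CO/[C:9]([CH:1]=[C:5]=O)=[CH:7]\c1ccoc1`. On the left, C7 carries a furan ring and one hydrogen, and it is bonded to C9 and C5. C9 bears a methoxy group, C5 bears the carbonyl oxygen, and C1, which has one hydrogen, links C9 and C5. The ring that opens has four atoms.

Which bonds change between the two drawings? C5-C7 breaks. C5-C1 rises to a double bond, C9-C7 rises to a double bond, and C1-C9 drops to a single bond. On the right, C5 holds its oxygen and C1 by double bonds, while C7 keeps the furan ring and C9 keeps the methoxy group.

The step drawn here, read from left to right, is an electrocyclic ring opening of a cyclobutenone to a vinylketene.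

How high is the barrier to this opening, and what does the word barrier refer to here? What follows is electronic energy at ωB97M-V/def2-TZVP on geometries from B3LYP-D3(BJ)/def2-SVP in the gas phase, with each barrier counted from the minimum at the reactant end of the path, wherever nothing else is named. On that footing the opening has a barrier that comes to 24.3 kcal/mol in electronic energy above the minimum at the reactant end of the path at ωB97M-V/def2-TZVP//B3LYP-D3(BJ)/def2-SVP in the gas phase.

What number stands once the vibrations contribute their zero-point energy? The calculation places the step at a barrier that comes to 22.7 kcal/mol in electronic energy with zero-point energy above the minimum at the reactant end of the path at ωB97M-V/def2-TZVP//B3LYP-D3(BJ)/def2-SVP in the gas phase.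

Where does the saddle point stand in enthalpy? The opening shows a barrier that comes to 22.7 kcal/mol in enthalpy above the minimum at the reactant end of the path at ωB97M-V/def2-TZVP//B3LYP-D3(BJ)/def2-SVP in the gas phase.

And in free energy, the number most often quoted for a step? The opening shows a barrier that comes to 22.7 kcal/mol in free energy (harmonic, 1 atm) above the minimum at the reactant end of the path at ωB97M-V/def2-TZVP//B3LYP-D3(BJ)/def2-SVP in the gas phase.

How do the soft vibrations enter? In the treatment of low modes after Grimme, each vibration's entropy lies between that of a harmonic oscillator and that of a free rotor, the softer the vibration, the closer to the rotor, while zero-point energy and enthalpy stay harmonic. With this treatment the step carries a barrier that comes to 22.7 kcal/mol in free energy (low modes after Grimme, 1 atm) above the minimum at the reactant end of the path at ωB97M-V/def2-TZVP//B3LYP-D3(BJ)/def2-SVP in the gas phase.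

What remains is the standard state, asked of both treatments in turn. The harmonic route gives a barrier that comes to 22.7 kcal/mol in free energy (harmonic, 1 M) above the minimum at the reactant end of the path at ωB97M-V/def2-TZVP//B3LYP-D3(BJ)/def2-SVP in the gas phase. The route after Grimme gives a barrier that comes to 22.7 kcal/mol in free energy (low modes after Grimme, 1 M) above the minimum at the reactant end of the path at ωB97M-V/def2-TZVP//B3LYP-D3(BJ)/def2-SVP in the gas phase.

Where does the step lead, once the ring has opened?

The opening has a reaction energy of 4.7 kcal/mol in electronic energy between the minima at the two ends of the path at ωB97M-V/def2-TZVP//B3LYP-D3(BJ)/def2-SVP in the gas phase.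

The geometry level gives a reaction energy of 1.4 kcal/mol in electronic energy between the minima at the two ends of the path at B3LYP-D3(BJ)/def2-SVP in the gas phase.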